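Cyano member: `C[N+:4](=[CH2:1])[C-:3](C#N)[CH:7]=[C:6](C)[CH3:10]>>C[N:4]([CH3:1])/[C:3](C#N)=[CH:7]\[C:6](C)=[CH2:10]`. Ethyl member: `CC[C-:3]([N+:4](C)=[CH2:1])[CH:7]=[C:6](C)[CH3:10]>>CC/[C:3]([N:4](C)[CH3:1])=[CH:7]/[C:6](C)=[CH2:10]`.

One class holds both reactions shown: taken from left to right as drawn, either one is a [1,6] shift of hydrogen from a methyl group, cis to the dipole on the far carbon of the vinyl group, to the methylene end of a vinyl azomethine ylide, giving an N-methyl-1-aminodiene.

The single change between the two: the cyano member has a cyano group on C3, and the ethyl member has an ethyl group there. Left-hand side, for both members: the ylide. C1 is the methylene end on N4, N4 carries the formal plus charge and C3 the formal minus charge. C7 hangs on C3, C6 on C7, and C10 is a methyl carbon on C6 that holds H10. Right-hand side, for both members: a neutral diene running through the four carbons C10, C6, C7 and C3, with N4 on C3 as a dimethylamino nitrogen, C1 now being one of its methyl groups. New on the right is the H10-C1 bond; the H10-C10 bond is gone. N4-C1 drops to a single bond, and so does C6-C7. C7-C3 rises to a double bond, and so does C10-C6. The varied group stands on C3 on both sides of each reaction. That puts it on an atom whose bond changes, C7-C3, and next to N4 and C7. C1 and C10, the two carbons that exchange H10, are further off.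

Only the medium changes; the reaction energies stay electronic and at B3LYP-D3(BJ)/def2-SVP; in the solvent model no structure is relaxed again: reactants and products stand as optimised in the gas phase; lower means more negative or less positive, and a lower member is named only where the two differ by more than 1.0 kcal/mol; a reaction energy is, for both members, the difference between the reactant and the product, each at its lowest located minimum, left-hand side subtracted from right-hand side.

In the gas phase, -11.5 kcal/mol is computed as the reaction energy of the cyano member, -20.5 kcal/mol as that of the ethyl member; the ethyl member's reaction energy is the lower of the two, by 9.0 kcal/mol.

The reaction energies in a conductor-like polarizable continuum model of toluene are -10.0 kcal/mol (the cyano member) and -20.5 kcal/mol (the ethyl member): a difference of 10.5 kcal/mol, and the ethyl member lies lower.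

The difference, the ethyl member's reaction energy less the cyano member's, is what a formal exchange would cost or give: the ethyl member's reaction forwards together with the cyano member's backwards.

The shifts from the gas phase to the conductor-like model of toluene are +1.5 kcal/mol (the cyano member) and 0.0 kcal/mol (the ethyl member); the difference between the two changes by 1.5 kcal/mol, from -9.0 kcal/mol to -10.5 kcal/mol.

For this class the count runs over 58 pairs, which draw on 63 reactions: the median shift of a reaction energy is 0.4 kcal/mol in size, the median change of a difference 0.7 kcal/mol; eight in ten differences change by 1.0 kcal/mol or less; for the 51 pairs that can be ranked in the gas phase, the ranking in the conductor-like model of toluene is the same in 51, reversed in none and too close to call in none; this pair was itself counted for the class.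

For one more pair from the class, take the difference in the conductor-like model of toluene to be its value in the gas phase: within 1.0 kcal/mol of that value eight times out of ten; the ranking is kept in 51 of 51 ranked pairs; in this class one reaction energy alone shifts no more than a difference changes: 0.4 kcal/mol against 0.7 kcal/mol in the median; the accuracy of the continuum model is not what these counts test.

Carried over unchanged, this pair's difference would be off by 1.5 kcal/mol, outside the 1.0 kcal/mol allowed; in the gas phase as in the conductor-like model of toluene, the lower reaction energy belongs to the ethyl member.

How often such an estimate holds was counted on some computed cases of the class; for further cases it may hold less often.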